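`c1(OCc2c(cccc2)Cl)ccc2O[CH2:9]CNC(c2c1)=O.c12C([N:5](C(=O)c1cccc2)[O:6])=O`

Student: What does it take for a hydrogen to leave this substrate for the phthalimide oxyl?

Tutor: Where does H9 stand between C9 and O6 in the transition state, and how large is the barrier? Let us read the structures and come to the energies afterwards. Here is the reaction as drawn: `c1(OCc2c(cccc2)Cl)ccc2O[CH2:9]CNC(c2c1)=O.c12C([N:5](C(=O)c1cccc2)[O:6])=O>>c1(c(Cl)cccc1)COc1ccc2c(c1)C(=O)NC[CH:9]O2.O=C1c2ccccc2C([N:5]1[OH:6])=O`.

Read left to right, the step is a hydrogen atom transfer to the phthalimide N-oxyl radical.

On the left stands the substrate. It has a seven-membered ring that holds an amide group and an ether oxygen, with a benzene ring fused to it, and that benzene ring carries a chlorobenzyl ether. C9 is a member of the seven-membered ring. It is bonded to the ether oxygen, to the methylene group next to the amide nitrogen, and to two hydrogens, one of them H9. In the phthalimide oxyl, O6 is bonded to N5, and N5 sits between two carbonyl groups.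

Which bonds have to change? The C9-H9 bond breaks, and the new H9-O6 bond forms. How long are these two bonds in the computed structures? The calculation returns a C9-H9 separation of 1.09 Å at the start of the path, then H9-O6 at 1.20 Å and C9-H9 at 1.34 Å in the transition structure. The new bond to oxygen shows H9-O6 measuring 0.97 Å in the path's last minimum.

N5-O6 is drawn as a single bond on both sides. How long is it in each structure? The optimised structures have an N5-O6 separation of 1.25 Å in the path's first minimum, an N5-O6 distance of 1.33 Å at the saddle and an N5-O6 distance of 1.37 Å at the path's end.

Now, how high does the barrier lie? For the energies, values are gas-phase free energy (low modes after Grimme, 1 atm and 298 K), counted from the complex of both partners. OrbMol v2 (a neural network potential) supplied both energies and geometries. The potential approximates ωB97M-V with def2-TZVPD. A small network taught on like steps at the potential's target DFT level adjusted the electronic energies and left the geometries unchanged. This step has a 23.3 kcal/mol barrier. One conformer and arrangement of the partners was followed, and a lower one is not ruled out.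

And where do the products lie? The step comes with a reaction energy of 13.8 kcal/mol between the path's two minima, the products lying together as one complex. The correction enters the electronic energy only, and the thermal terms are the potential's own.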